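`C[S:6][O:7][C:4]1([C:8]#[C:1]C#N)CCCC1`

Start with what sits around the reacting atoms. S6 carries a methyl group and is bonded to O7. O7 sits on C4, and C4 is a ring carbon of a cyclopentane. C4 also carries the alkyne through C8, and C8 is triple-bonded to C1. The cyano member shows the whole change as drawn: `C[S:6][O:7][C:4]1([C:8]#[C:1]C#N)CCCC1>>C[S@@:6](=[O:7])[C:1](C#N)=[C:8]=[C:4]1CCCC1`. C1-S6 forms and C4-O7 breaks in the same step. O7-S6 rises to a double bond, C8-C4 rises to a double bond, and C1-C8 is drawn as a double bond in the product, which leaves C1, C8 and C4 as an allene. At the transition state the reacting atoms C1, C8, C4, O7 and S6 form a ring of five atoms.

All six members keep this frame. What changes is the group on C1, the carbon that takes the new bond to sulfur, with C8 between that group and C4. The cyano member puts a nitrile straight on C1. The 2-furyl member, `C[S:6][O:7][C:4]1([C:8]#[C:1]c2ccco2)CCCC1`, and the cyclopropyl member, `C[S:6][O:7][C:4]1([C:8]#[C:1]C2CC2)CCCC1`, put a ring carbon there, from a five-membered ring holding an oxygen in one case and from a ring of three carbons in the other. The cyanomethyl member, `C[S:6][O:7][C:4]1([C:8]#[C:1]CC#N)CCCC1`, has the nitrile again, with a methylene carbon between it and C1. The trifluoromethyl member, `C[S:6][O:7][C:4]1([C:8]#[C:1]C(F)(F)F)CCCC1`, and the difluoromethyl member, `C[S:6][O:7][C:4]1([C:8]#[C:1]C(F)F)CCCC1`, put a saturated carbon bearing fluorine on C1, with three fluorines on it in one and two fluorines and a hydrogen in the other. So the members pair up by what they carry: a nitrile in two, a ring in two, fluorine in two.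

What should that group do to the barrier? The forecaster pictured sulfur as a soft nucleophile that would load electron density onto C1 at the transition state. A group able to take up that density should bring the barrier down, and a neutral or mildly donating group should push it up. The cyano group should give the lowest barrier; the forecaster judged it the strongest acceptor. The trifluoromethyl group should come next; the forecaster thought of it as a strong inductive acceptor. The 2-furyl ring should follow; the forecaster reasoned that it could delocalise the density and would also stabilise the forming allene. The difluoromethyl group should sit in the middle; the forecaster reasoned that it would withdraw less than trifluoromethyl and offer no conjugation. The cyanomethyl group should come after it; the forecaster argued that the saturated carbon would leave the nitrile only a faint pull. The cyclopropyl group should have the highest barrier of the six; the forecaster judged it a weak donor at best.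

The setting, unless another is named: electronic energy, ωB97M-V/def2-TZVP//B3LYP-D3(BJ)/def2-SVP, the gas phase, with a barrier measured from the minimum at the reactant end of the path.

Now the sequence of barriers. The blind forecast that the barriers would rise in the order the cyano member, the trifluoromethyl member, the 2-furyl member, the difluoromethyl member, the cyanomethyl member and the cyclopropyl member does not hold: in rising order of the barrier in electronic energy above the minimum at the reactant end of the path at ωB97M-V/def2-TZVP//B3LYP-D3(BJ)/def2-SVP in the gas phase: the difluoromethyl member, 16.4 kcal/mol; the trifluoromethyl member, 17.6 kcal/mol; the cyanomethyl member, 20.6 kcal/mol; the 2-furyl member, 22.0 kcal/mol, and the cyano member, 22.1 kcal/mol, and the cyclopropyl member, 22.8 kcal/mol, about the same. The six members span a range of 6.4 kcal/mol between the lowest and the highest value of the barrier in electronic energy above the minimum at the reactant end of the path at ωB97M-V/def2-TZVP//B3LYP-D3(BJ)/def2-SVP in the gas phase in the series.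

Now the reaction energies. In rising order of the reaction energy in electronic energy between the minima at the two ends of the path at ωB97M-V/def2-TZVP//B3LYP-D3(BJ)/def2-SVP in the gas phase: the trifluoromethyl member, -5.4 kcal/mol, and the difluoromethyl member, -4.6 kcal/mol, about the same; the cyanomethyl member, -2.2 kcal/mol, and the cyano member, -2.0 kcal/mol, about the same; the 2-furyl member, -0.8 kcal/mol, and the cyclopropyl member, -0.3 kcal/mol, about the same. Does the reaction energy go along with the barrier here?

Among the six members, in every pair that differs in both, the lower barrier in electronic energy above the minimum at the reactant end of the path at ωB97M-V/def2-TZVP//B3LYP-D3(BJ)/def2-SVP in the gas phase goes with the lower reaction energy between the minima at the two ends of the path; in two further pairs the barrier differs though the reaction energy does not.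

Next, the forming bond at the transition state. In rising order of the length of C1-S6 at the transition state: the difluoromethyl member, 2.23 Å; the trifluoromethyl member, 2.28 Å; the cyanomethyl member, 2.43 Å, and the cyclopropyl member, 2.44 Å, about the same; the 2-furyl member, 2.48 Å, and the cyano member, 2.50 Å, about the same. Does the C1-S6 distance at the transition state go along with the barrier?

Among the six members, in every pair that differs in both, the lower barrier in electronic energy above the minimum at the reactant end of the path at ωB97M-V/def2-TZVP//B3LYP-D3(BJ)/def2-SVP in the gas phase goes with the shorter C1-S6 distance at the transition state; in one further pair the barrier differs though that distance does not.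

Now the C4-O7 distance. In rising order of the length of C4-O7 at the transition state: the difluoromethyl member, 1.76 Å, and the trifluoromethyl member, 1.77 Å, about the same; the cyanomethyl member, 1.93 Å; the cyano member, 1.97 Å, and the 2-furyl member, 1.99 Å, about the same; the cyclopropyl member, 2.03 Å. Does that distance go along with the barrier?

Among the six members, in every pair that differs in both, the lower barrier in electronic energy above the minimum at the reactant end of the path at ωB97M-V/def2-TZVP//B3LYP-D3(BJ)/def2-SVP in the gas phase goes with the shorter C4-O7 distance at the transition state; in one further pair the barrier differs though that distance does not.

Bond orders give a further measure of each transition state. The bond orders are of Wiberg's kind, in the IAO basis, at B3LYP-D3(BJ)/def2-SVP. The transition state is central in all six members. In the calculation, the two forming and breaking bonds have made 47% of their change in bond order on average at the transition state of the difluoromethyl member, and the two forming and breaking bonds have made 49% of their change in bond order on average at the transition state of the cyclopropyl member.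

How evenly the two bonds change is a separate question. The computed structures show a synchronicity of 0.77 at the transition state of the cyano member, a synchronicity of 0.77 at the transition state of the 2-furyl member and a synchronicity of 0.78 at the transition state of the cyclopropyl member. Beside these stand a synchronicity of 0.86 at the transition state of the cyanomethyl member, a synchronicity of 0.89 at the transition state of the trifluoromethyl member and a synchronicity of 0.83 at the transition state of the difluoromethyl member. Looking at one member bond by bond, at the transition state of the difluoromethyl member, C4-O7 is less advanced than C1-S6.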